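Start with the groups on the atoms that react: `CC(C)C[N@H+:8](C)[BH3-:7].C[CH:5]=[O:3]>>CC(C)C[N:8](C)[BH2:7].C[CH2:5][OH:3]`. On the left, N8 carries a methyl group, an isobutyl group, the hydrogen H8 and the boron B7, and B7 holds three hydrogens, one of them H7. In the other molecule, C5 carries a methyl group and one hydrogen, and it is double-bonded to O3. What has to change, then? You can read it off the drawing: H8 moves from N8 to O3, and H7 moves from B7 to C5. Two bonds form, H8-O3 and H7-C5, and two break, H8-N8 and B7-H7. C5-O3 drops to a single bond. As drawn, from left to right, this step is a transfer of two hydrogens from an amine borane to a carbonyl group.

Where was the geometry found? The saddle point and the minima on both sides were optimised at B3LYP-D3(BJ)/def2-SVP, and every other level you meet here is a single point on those geometries. That leaves two questions for you. How high is the barrier at each level? And how far apart do the numbers stand? Unless something else is named, barriers are counted from the separated molecules and given in electronic energy, in the gas phase, at B3LYP-D3(BJ)/def2-SVP.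

Begin with the level of the geometry. The calculation finds a barrier that comes to 1.0 kcal/mol in electronic energy above the separated molecules at B3LYP-D3(BJ)/def2-SVP in the gas phase. What does the count from the complex of the two molecules look like? Here the saddle point shows a barrier that comes to 13.6 kcal/mol in electronic energy above the complex of the two partners at B3LYP-D3(BJ)/def2-SVP in the gas phase. Counted from the complex of the two partners the barrier in electronic energy at B3LYP-D3(BJ)/def2-SVP in the gas phase is 12.6 kcal/mol higher than counted from the separated molecules. The depth of the complex is no sharp number here: in a double-zeta basis close partners borrow each other's basis functions, and that lowers both the complex and the transition state by a few kcal/mol against the separated molecules.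

Now keep those geometries and change the level. The next level changes the basis set alone, and it gives a barrier that comes to 5.6 kcal/mol in electronic energy above the separated molecules at B3LYP-D3(BJ)/def2-TZVP//B3LYP-D3(BJ)/def2-SVP in the gas phase. The last level changes functional and basis set alike, and it shows a barrier that comes to 6.5 kcal/mol in electronic energy above the separated molecules at M06-2X/6-311+G(d,p)//B3LYP-D3(BJ)/def2-SVP in the gas phase.

Now the reaction energies, in the same order. The step comes out with a reaction energy of -19.0 kcal/mol in electronic energy between the separate, relaxed molecules of the two sides at B3LYP-D3(BJ)/def2-SVP in the gas phase. The next single point has a reaction energy of -18.8 kcal/mol in electronic energy between the separate, relaxed molecules of the two sides at B3LYP-D3(BJ)/def2-TZVP//B3LYP-D3(BJ)/def2-SVP in the gas phase. The last one has a reaction energy of -21.5 kcal/mol in electronic energy between the separate, relaxed molecules of the two sides at M06-2X/6-311+G(d,p)//B3LYP-D3(BJ)/def2-SVP in the gas phase.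

So how far does each single point stand from the geometry's own level? Take the barrier, and the basis set change comes up again. In electronic energy in the gas phase, the change from B3LYP-D3(BJ)/def2-SVP to B3LYP-D3(BJ)/def2-TZVP//B3LYP-D3(BJ)/def2-SVP raises the barrier, counted from the separated molecules, by 4.6 kcal/mol. And the change of functional and basis set? In electronic energy in the gas phase, the change from B3LYP-D3(BJ)/def2-SVP to M06-2X/6-311+G(d,p)//B3LYP-D3(BJ)/def2-SVP raises the barrier, counted from the separated molecules, by 5.5 kcal/mol.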